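What goes on when these two meet, `C1CO[B:6]([CH2:5][CH:7]=[CH2:3])O1.FC(F)C[CH:2]=[O:8]>>FC(F)C[C@@H:2]([CH2:3][CH:7]=[CH2:5])[O:8][B:6]1OCCO1`, and how close can someone with only the drawing come to the numbers?

On seeing these structures the forecaster thought of B6 as a Lewis acid that would grab the carbonyl oxygen O8. Before we go on with that reasoning, let us look at what the drawing itself tells you. As drawn, from left to right, this step is an allylboration of an aldehyde. Partner A is `[CH2:3]=[CH:7][CH2:5][B:6]1OCCO1`, which bears C3, C5, B6 and C7, and partner B is `[O:8]=[CH:2]CC(F)F`, which bears C2 and O8.

Partner A holds B6 in a five-membered ring with two oxygens and two carbons, and C5 hangs from boron as the start of the allyl chain C5, C7, C3. Partner B ends in the carbonyl carbon C2, double-bonded to O8, and a methylene group separates C2 from the difluoromethyl group. Compare the two sides of the arrow and you can list the changes. C3-C2 forms, B6-O8 forms and C5-B6 breaks. C3-C7 drops to a single bond, C7-C5 rises to a double bond and O8-C2 drops to a single bond. Follow those atoms around and they close a ring of six atoms: B6, C5, C7, C3, C2 and O8. At the saddle point they lie roughly as in the boat form of cyclohexane.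

With that in view, back to the reasoning. The forecaster reasoned that the boat shape would cost more than a chair. The two ring oxygens on boron should make it a weaker acceptor, and that should raise the barrier. The small size of that ring should keep the penalty low. The difluoromethyl group should make C2 more electrophilic and should lower the barrier somewhat. The forecaster judged these effects against each other to fix a figure for the barrier. Turning to the lengths, the forecaster reasoned that the oxygen would coordinate before carbon-carbon bonding develops. The boron-oxygen bond should therefore be well on its way at the saddle point, and the carbon-boron bond should have only begun to stretch. The forecaster concluded that the transition state would be central.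

Now let us take the calculation one item at a time, beginning at boron. The optimised structure has B6-O8 measuring 1.54 Å at the transition state. The forecast of 1.60 Å for B6-O8 came out 0.06 Å too long, which counts as a hit. On the other side of boron, the bond starts from C5-B6 measuring 1.58 Å at the reactant end of the path and reaches C5-B6 measuring 1.76 Å at the transition state. The forecast of 1.68 Å for C5-B6 came out 0.08 Å too short, which counts as a hit. The new carbon-carbon bond, for its part, shows C3-C2 measuring 2.30 Å on its way to C3-C2 measuring 1.54 Å at the product end of the path.

Lengths alone are hard to compare across different kinds of bond, and so we turn to bond orders. Here charges are IAO charges and bond orders are Wiberg bond orders in the IAO basis, at B3LYP-D3(BJ)/def2-SVP. The two changing bonds at boron carry a B6-O8 bond order of 0.71 at the transition state and a C5-B6 bond order of 0.68, and the new carbon-carbon bond carries a C3-C2 bond order of 0.29. To judge how far each has come, set it against its own start and finish. B6-O8 stands at 61% of its change in bond order, C3-C2 stands at 30% of its change in bond order, and C5-B6 stands at 29% of its change in bond order. On average the three forming and breaking bonds stand at 40% of their change in bond order. The blind forecast that the transition state would be central holds: the transition state is central.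

The motion across the saddle point is worth a look too. The structure has a single imaginary frequency of 265i cm-1, and of the stretching of the three forming and breaking bonds in the imaginary mode, C3-C2 makes up 79%. Along the path the bonds change in one stage. Some charge moves as well: partner B has given up 0.09 e of charge at the transition state, and partner A has taken up 0.09 e of charge at the transition state. On the orbital side, the gap from the HOMO of partner A to the LUMO of partner B at B3LYP-D3(BJ)/def2-SVP, 5.5 eV, is smaller than the gap from the HOMO of partner B to the LUMO of partner A at B3LYP-D3(BJ)/def2-SVP, 8.1 eV.

That leaves the energies, and here what follows is electronic energy at B3LYP-D3(BJ)/def2-TZVP on geometries from B3LYP-D3(BJ)/def2-SVP in the gas phase wherever nothing else is named, with each barrier counted from the complex of the two partners. Bending each partner into its saddle-point shape has a price, and the electronic distortion energy of partner A at B3LYP-D3(BJ)/def2-SVP in the gas phase, 40.2 kcal/mol, is larger than that of partner B, 10.3 kcal/mol. Against that stands an electronic interaction energy of -45.0 kcal/mol between the two distorted partners at the transition state at B3LYP-D3(BJ)/def2-SVP in the gas phase. Over the whole step the calculation arrives at a reaction energy of -31.4 kcal/mol in electronic energy between the minima at the two ends of the path at B3LYP-D3(BJ)/def2-TZVP//B3LYP-D3(BJ)/def2-SVP in the gas phase. For the climb itself, with the saddle point and the minima on both sides kept as optimised at B3LYP-D3(BJ)/def2-SVP, the barrier in electronic energy above the complex of the two partners in the gas phase comes to 17.6 kcal/mol at B3LYP-D3(BJ)/def2-SVP, 14.1 kcal/mol at PBE0-D3(BJ)/def2-SVP, 20.2 kcal/mol at ωB97M-V/def2-TZVP, 22.7 kcal/mol at ωB97X-D/6-311+G(d,p) and 19.6 kcal/mol at B3LYP-D3(BJ)/def2-TZVP. The blind forecast of 14.5 kcal/mol for the barrier in electronic energy above the complex of the two partners at B3LYP-D3(BJ)/def2-TZVP//B3LYP-D3(BJ)/def2-SVP in the gas phase came out 5.1 kcal/mol too low.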